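The bonds to be made and broken can be read off the drawn reaction, `CC/[CH:8]=[CH:6]/[CH+][C:4](C(C)(C)C)=[CH2:3]>>CC[C@@H:8]1[CH2:3][C+:4](C(C)(C)C)C=[CH:6]1`. C3-C8 forms and joins the two ends of the carbon chain. C3-C4 drops to a single bond, and C6-C8 drops to a single bond. The drawing marks no bond for breaking: every link of the open cation stays in the ring, and the double bonds change place. On the left, the formal positive charge sits on the unlabelled carbon between C4 and C6, with a double bond on either side of it. On the right it sits on C4, and the unlabelled carbon is doubly bonded to C6. As drawn, from left to right, this step is a 4 pi electrocyclic ring closure of a pentadienyl cation. The product, `CC[C@H]1C=C[C+](C(C)(C)C)C1`, is a ring of five carbon atoms.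

The groups at the two ends differ. C3 is a bare methylene end, while C8 carries an ethyl group and a hydrogen and becomes a stereocentre in the product as drawn. C4, the neighbour of C3, carries a tert-butyl group. Several questions are open. How close do C3 and C8 come at the saddle point? How much double-bond character do C3-C4 and C6-C8 keep there? Where between reactant and product does the saddle point lie?

Bond orders are Wiberg bond orders in the IAO basis and charges are IAO charges, at B3LYP-D3(BJ)/def2-SVP. The optimised saddle point has a single imaginary frequency of 175i cm-1. Across the two ends the structure has C3-C8 at 2.34 Å at the transition state, and the finished ring has C3-C8 at 1.54 Å at the product end of the path. Three of the bonds in play appear as C3-C8 with a bond order of 0.31 at the transition state, C3-C4 with a bond order of 1.48 and C6-C8 with a bond order of 1.37. C3-C8 has covered 24% of the way to its product bond order. The saddle point is early.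

The atoms that bond are C3 and C8. What charge does each carry, and does it shift on the way to the saddle point? The methylene end has a charge of -0.17 e on C3 at the reactant end of the path and a charge of -0.19 e on C3 at the transition state. The ethyl-bearing end has a charge of 0.05 e on C8 at the reactant end of the path and a charge of 0.02 e on C8 at the transition state.

How high is the climb, and where does the step end? Barriers are counted from the reactant at its lowest located minimum; unless something else is named they are given in free energy (harmonic, 1 atm), in the gas phase, at ωB97M-V/def2-TZVP//B3LYP-D3(BJ)/def2-SVP. The calculation gives a 6.7 kcal/mol barrier in free energy (harmonic, 1 atm) above the reactant at its lowest located minimum at ωB97M-V/def2-TZVP//B3LYP-D3(BJ)/def2-SVP in the gas phase. The step ends with a reaction energy in free energy (harmonic, 1 atm) between the separate, relaxed molecules of the two sides at ωB97M-V/def2-TZVP//B3LYP-D3(BJ)/def2-SVP in the gas phase that comes to -23.1 kcal/mol.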